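The forecaster saw the drawn reactant `C/C=C(\N)[C:6]([CH3:7])(O)[OH:5]`, the two products `C/C=C(\N)C(=O)O` and `C`, and the list of bonds that change. It saw no energy, no optimised length and no bond order.

What do the structures say by themselves? C6 carries two hydroxyl groups, the methyl carbon C7 and the alkene carbon that bears the amino group. C6-C7 breaks, O5-H5 breaks, and C7-H5 forms, so the methyl group leaves as methane with the hydroxyl hydrogen. C6-O5 rises to a double bond, which leaves a carboxylic acid group. The reacting atoms C6, C7, H5 and O5 form a ring of four atoms.

How high should the climb be? The forecaster reasoned that a hydrogen passing between oxygen and carbon in so tight a ring would be costly. It thought that the methyl carbon would take on carbanion-like character with nothing to stabilise it. The forecaster argued that the second oxygen on C6 and the neighbouring amino-substituted alkene should ease the positive character building there, so that the barrier would still be very large but under that of a simple alcohol.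

Where on the path should the saddle point lie? The forecaster reasoned that a strong carbon-carbon bond has to be cleaved and that the hydrogen ends on a poorly basic carbon. It therefore expected a transition state that looks like the products. C6-C7 was expected to be stretched well beyond a normal single bond, and C7-H5 was expected to be fairly well formed yet still longer than in methane.

Now to the calculation, beginning with the carbon-carbon bond. The path starts from a C6-C7 distance of 1.54 Å at the reactant end of the path, and the optimised saddle point has a C6-C7 distance of 2.21 Å at the transition state. The forecast of 2.20 Å for C6-C7 is 0.01 Å shorter than the calculated value and counts as a hit.

The new bond to hydrogen comes next. The saddle point shows a C7-H5 distance of 1.52 Å, and methane ends with a C7-H5 distance of 1.10 Å at the product end of the path. On this length, the blind forecast of 1.45 Å for C7-H5 at the transition state is 0.07 Å shorter than the calculated value and counts as a hit.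

How far have the bonds come? A convention is needed for that: by bond order is meant the Wiberg bond order in the IAO basis, by charge the IAO charge. Counted this way, C6-C7 stands at 67% of its change in bond order at the transition state, and C7-H5 stands at 30% of its change in bond order. For the hydroxyl bond, O5-H5 stands at 53% of its change in bond order. Over the set, the three forming and breaking bonds have made 50% of their change in bond order on average. As to the place of the saddle point, the blind forecast that the transition state would be late does not hold: this is a central transition state.

What remains is the height. One convention for it: unless something else is named, an energy here is an electronic energy at B3LYP-D3(BJ)/def2-SVP in the gas phase, and a barrier is counted from the minimum at the reactant end of the path. Single points on the same geometries give a barrier of 76.0 kcal/mol in electronic energy above the minimum at the reactant end of the path at M06-2X/def2-TZVP//B3LYP-D3(BJ)/def2-SVP in the gas phase and a barrier of 75.1 kcal/mol in electronic energy above the minimum at the reactant end of the path at ωB97M-V/def2-TZVP//B3LYP-D3(BJ)/def2-SVP in the gas phase. The optimisation itself yields a barrier of 70.2 kcal/mol in electronic energy above the minimum at the reactant end of the path at B3LYP-D3(BJ)/def2-SVP in the gas phase. The blind forecast of 70.0 kcal/mol for the barrier in electronic energy above the minimum at the reactant end of the path at B3LYP-D3(BJ)/def2-SVP in the gas phase lies 0.2 kcal/mol under the calculated value and counts as a hit.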